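The forecaster could see the structures, the bonds that change, the level, the medium and what was asked. It could see no number from the calculation.

The step as drawn is `C1CCN2[C@@H]1C[C@@H:9](C)[C@@:6]([C@H]2CC(C[C@@H]1[C@H]([C@H](C)C[C@H]2N1CCC2)c1ccccc1)=O)([O:5][C:7](=[O:2])C)c1ccccc1>>[C:7](C)(=[O:5])[OH:2].[C@@H]12CCCN1[C@@H]([C@@H](c1ccccc1)[C@H](C)C2)CC(=O)C[C@@H]1[C:6](c2ccccc2)=[C:9](C[C@@H]2CCCN12)C`. In kind, the step is a loss of acetic acid from an acetate.

In the reactant, O5 links the carbon C7 to the ring carbon C6, which also bears a phenyl group. C7 carries O2 as its carbonyl oxygen and a methyl group. C9 is a ring neighbour of C6 and carries a methyl group and H9. On the right of the arrow, O5-C6 and C9-H9 are broken and O2-H9 is new. C7-O2 becomes a single bond, C7-O5 turns into a double bond, and C6-C9 rises to a double bond in the ring.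

How high should the barrier be? The forecaster reasoned that O5-C6 would break well ahead of the proton transfer. It pictured a transition state like a tight ion pair of an acetate and a carbocation at C6. It reasoned that a tertiary benzylic centre should carry positive charge well and bring the barrier down. The forecaster argued that the phenyl ring might not rotate fully into conjugation. It thought that the neighbouring ring nitrogen would slightly disfavour cation build-up at C6. It assumed a geometric cost for the acetate reaching a hydrogen on the same face. The forecaster concluded that these limits would take back part of the gain.

What lengths should the changing bonds have at the transition state? The forecaster expected strong carbocation character to leave O5-C6 very stretched. It expected H9 to be shared between C9 and O2. It reasoned that a late proton transfer would keep O2-H9 slightly longer than in a less polar case.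

How high is the barrier in the calculation? The neural network potential OrbMol v2 provided the structures and energies. The potential stands in for ωB97M-V/def2-TZVPD. The electronic energies were corrected by a small network trained on related steps at the potential's target DFT level. Energies are gas-phase electronic energy, measured from the minimum at the start of the path. For this loss of acetic acid the calculation arrives at an activation barrier of 48.9 kcal/mol. The blind forecast of 36.0 kcal/mol for the barrier lay 12.9 kcal/mol too low. The step as a whole carries an energy change of 5.2 kcal/mol from the first minimum to the last, the products staying together as one complex. One initial conformer lies behind the barrier.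

How long is the breaking carbon-oxygen bond? The reactant has O5-C6 at 1.46 Å at the path's reactant end, and the saddle point has O5-C6 at 2.17 Å in the transition state. The forecast of 2.35 Å for O5-C6 ended up 0.18 Å too long.

What of the bonds around C7 and between the two ring carbons? Wiberg bond orders were taken from GFN2-xTB. The saddle point shows C7-O2 with a bond order of 1.42 at the transition state and C7-O5 with a bond order of 1.50, along with C6-C9 with a bond order of 1.33.

The hydrogen remains. In the reactant the calculation shows C9-H9 at 1.09 Å at the path's reactant end, and the saddle point has a C9-H9 length of 1.26 Å in the transition structure. Acetic acid on the product side has O2-H9 measuring 0.98 Å in the path's last minimum, and the saddle point has O2-H9 measuring 1.39 Å at the transition state. The guess of 1.28 Å for O2-H9 proved 0.11 Å too short. Zero-point energy is not part of the electronic energies, while a hydrogen moves in this step.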